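The bonds to be made and broken lie in `[H]/N=C1/[N:6]=[CH:9][N:2](C)[C:4]1=C>>[H]/N=C1/[N:6](/[CH:9]=[N:2]/C)[C:4]1=C`: C4-N6 is made and N2-C4 is broken. A carbon-nitrogen bond forms, a carbon-nitrogen bond breaks, a carbon-nitrogen single bond becomes a double bond and a carbon-nitrogen double bond becomes a single bond: this step and the other members of its class, steps that start from one molecule, taken from a public data set and computed anew, share this pattern of bonds. The class takes in which changing bonds share an atom and leaves out all else in a structure; in size the members go up to 9 non-hydrogen atoms. The reactant is a five-membered ring of N6, C9, N2, C4 and one unlabelled carbon. N6 and C9 are joined by a double bond, and C9 carries one hydrogen. N2 bears a methyl group and has single bonds to C9 and C4. C4 bears an exocyclic methylene group. The unlabelled carbon stands between C4 and N6 and bears an exocyclic imine group with one hydrogen on its nitrogen. C4 and N6 lie on either side of that carbon, so a bond between them closes a three-membered ring. N2-C9 rises to a double bond, and C9-N6 drops to a single bond. At the saddle point, the reacting atoms C4, N6, C9 and N2 form a ring of four atoms. The product is new in its three-membered ring of C4, N6 and the unlabelled carbon. N6 is now bonded to three carbons, and outside the ring it bears a chain through C9 that ends at N2 with its methyl group. In this class one molecule passes through the saddle point; level, geometries and harmonic frequencies: B3LYP-D3(BJ)/def2-SVP, gas phase; both barriers count from the minimum at the reactant end of the path. The zero-point energy is the vibrational energy left at absolute zero; the saddle point's share less the starting point's is added to the electronic barrier. In electronic energy the barrier is 93.7 kcal/mol, with zero-point energy 89.2 kcal/mol: this step's correction comes to -4.5 kcal/mol. -2.2 kcal/mol is the median correction over 76 of the class's steps, and -3.1 kcal/mol to -1.5 kcal/mol holds four in five of them; the step told here lies under that range. On a further step of the class take 2.2 kcal/mol off the electronic barrier and keep a margin of 0.9 kcal/mol: that held in at least four of five counted steps. The rule's answer for this step is 91.5 kcal/mol, the calculated barrier 89.2 kcal/mol; they part by 2.3 kcal/mol: outside the margin.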